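`CCC[C-:9]([C:3](C)=[CH2:8])[N+:5](C)=[CH2:7]>>CCC[C:9]1=[C:3](C)[CH2:8][CH2:7][N:5]1C`

`C[C:3](=[CH2:8])[C-:9](c1cccnc1)[N+:5](C)=[CH2:7]>>C[C:3]1=[C:9](c2cccnc2)[N:5](C)[CH2:7][CH2:8]1`

Each of the two reactions drawn here, read from left to right, is a 1,5-electrocyclisation of a C-vinyl azomethine ylide.

In the propyl member and the 3-pyridyl member alike, the same chain of five atoms reacts: C7, N5, C9, C3, C8. Each starting molecule is an open chain with a formal plus charge on N5 and a formal minus charge on C9. N5 bears a methyl group and is double-bonded to the methylene carbon C7. C3 also bears a methyl group and is double-bonded to the methylene carbon C8. C9 sits between N5 and C3. The two methylene ends meet: C7-C8 forms as the one new bond, and no bond breaks. N5-C7 drops to a single bond, C3-C8 drops to a single bond, and C9-C3 rises to a double bond. The one change from member to member is the group on C9: a propyl chain in the propyl member, a pyridine ring in the 3-pyridyl member. C9 is not an end of C7-C8; N5 stands between it and C7, and C3 between it and C8. Each product is a neutral five-membered ring holding one nitrogen and one carbon-carbon double bond. The nitrogen keeps its methyl group, and the varied group stays on the doubly bonded ring carbon next to the nitrogen.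

No lower barrier is named where the two lie within 1.0 kcal/mol; the energies at both levels rest on the geometries optimised at B3LYP-D3(BJ)/def2-SVP; for either member a barrier is the height above the reactant at its lowest located minimum; the barriers are given in electronic energy, in the gas phase.

For the propyl member the barrier at B3LYP-D3(BJ)/def2-SVP is 8.8 kcal/mol, for the 3-pyridyl member it is 11.5 kcal/mol; between the two lies a gap of 2.7 kcal/mol, the propyl member being the lower.

The propyl member comes to a barrier of 8.2 kcal/mol at ωB97M-V/def2-TZVP, the 3-pyridyl member to one of 10.2 kcal/mol: the propyl member has the lower barrier, by 2.0 kcal/mol.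

Between B3LYP-D3(BJ)/def2-SVP and ωB97M-V/def2-TZVP the two barriers move by -0.6 kcal/mol (the propyl member) and -1.3 kcal/mol (the 3-pyridyl member); the gap between the two, counted as the 3-pyridyl member's barrier less the propyl member's, changes from +2.7 kcal/mol to +2.0 kcal/mol, by 0.7 kcal/mol.

With 141 pairs of 99 reactions of this class counted, a single barrier moves by a median of 0.8 kcal/mol, the gap of a pair by a median of 0.4 kcal/mol, signs left aside; eight of ten gaps stay within 1.1 kcal/mol; the order that is called at B3LYP-D3(BJ)/def2-SVP, in 72 pairs, stands at ωB97M-V/def2-TZVP in 59, is turned round in none and is too close to call in 13; the count takes in this pair too.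

Turning to a further pair of the class, the gap at B3LYP-D3(BJ)/def2-SVP stands for the gap at ωB97M-V/def2-TZVP, give or take 1.1 kcal/mol in eight cases of ten; against a gap's 0.4 kcal/mol, a barrier's own median move is 0.8 kcal/mol: twice as much or more; how true either level is lies outside these numbers.

Worked on this pair: a move of 0.7 kcal/mol, within the allowance of 1.1 kcal/mol; the pair's order holds: the propyl member has the lower barrier at B3LYP-D3(BJ)/def2-SVP and at ωB97M-V/def2-TZVP.

How often such an estimate holds was counted on some computed cases of the class; for further cases it may hold less often.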